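A pyridine ring is joined by a single bond to a benzene ring, and a separate benzene ring bearing fluorine atoms lies at the far end of a side chain in `COC[CH2:5][N:1]([CH2:2]C(=O)Nc1cc(F)cc(F)c1)[C:4]([c:3]1ccc(-c2ccccn2)c[cH:7]1)=[O:6]`. The central benzene ring holds the pyridine ring opposite C3, and C3 carries the carbonyl carbon C4, which bears O6 and N1. The motion is a turn around the bond from carbon to nitrogen in a tertiary amide. The axis is C4-N1: O6 and the central ring, with its ring carbon C7 beside C3, sit on the carbonyl side, while C5 and C2 sit on the nitrogen side. C5 begins a chain that ends in a methoxy group, and C2 leads to a second amide whose nitrogen holds the fluorinated ring. The neural network potential OrbMol v2 yielded both energies and geometries. The drawing leaves several questions open. Which chain stands beside O6 at each end of the motion? Which way do the chains lean at the top? What happens to the C4-N1 bond and to the shape at N1 along the way? Does the central ring stay still, or does it join the turn? How much energy does the crossing cost? In the first minimum C5 stands on the side of O6, and in the second minimum C2 does. The torsion angle O6-C4-N1-C5 is about 0° in the first minimum, 65° in the transition structure and about -160° in the second minimum, and in the first minimum the dihedral angle O6-C4-N1-C2 is about -150°, at the saddle point -62°, in the second minimum about 10°. At the transition state C5 and C2 straddle the carbonyl plane and lean toward O6. C4-N1 reads 1.45 Å at the saddle point, against 1.38 Å in the first minimum and 1.37 Å in the second minimum. C4-O6 goes from 1.22 Å in the first minimum to 1.21 Å in the transition structure and to 1.22 Å in the second minimum. The angle sum at N1 is 354° in the first minimum, about 335° at the saddle point and 360° in the second minimum. A turn about C4-C3 comes with the motion: at the transition state the departure from flat about C4-C3 comes to about 0°; it is about 40° in the first minimum and about 50° in the second minimum. OrbMol v2 was built to copy ωB97M-V in def2-TZVPD. The energies belong to the same points along the path. Counting starts at the starting minimum, in gas-phase electronic energy. The path crosses a saddle point 11.6 kcal/mol above the start. The barrier rests on a single initial conformer. The second minimum sits 2.8 kcal/mol above the first, and the path carries a return barrier of 8.8 kcal/mol. Only one of the two ways over the top was followed.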